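Student: What has to happen to the bonds in `C[Si:6]Cl.CC(C)C[SiH:1](C)C>>CC(C)C[Si:1](C)(C)[Si@H:6](C)Cl`, and how hard is it?

Tutor: Begin with the bonds. Si6-Si1 forms, Si6-H1 forms, and Si1-H1 breaks. The step drawn here, read from left to right, is an insertion of a silylene into the Si-H bond of a hydrosilane. The silylene in this step bears a chlorine atom on its silicon. Partner A is `C[Si:6]Cl`, which bears Si6, and partner B is `CC(C)C[SiH:1](C)C`, which bears Si1 and H1.

Now look at the groups on the reacting atoms. Si6 has two neighbours as drawn, a methyl group and a chlorine atom. Si1 has four: two methyl groups, a branched four-carbon chain joined through its methylene end, and H1. In the product, Si6 has four neighbours: its methyl group, its chlorine atom, Si1 and the former H1. Si1 keeps its three carbon groups and has Si6 in the place of H1.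

That leaves several open questions. How far apart are these atoms at the transition state? How far has each bond come there? What does it cost to bring the two partners into that arrangement, how high is the barrier, and where does the step end? We can take them in turn.

Start with the geometry. The optimised transition state has 2.42 Å for Si6-Si1 and 1.65 Å for Si6-H1 and 1.80 Å for Si1-H1 at the transition state. For comparison, the minima at the ends of the path have an Si1-H1 distance of 1.55 Å at the reactant end of the path, an Si6-Si1 distance of 2.35 Å at the product end of the path and an Si6-H1 distance of 1.50 Å.

Lengths are one measure of progress, and bond orders are another. By bond order is meant the Wiberg bond order in the IAO basis, at B3LYP-D3(BJ)/def2-SVP. The saddle point carries an Si6-Si1 bond order of 0.60 at the transition state, an Si6-H1 bond order of 0.63 and an Si1-H1 bond order of 0.30. Set against the two ends of the path, Si6-Si1 has covered 60% of the way to its product bond order, and Si6-H1 has covered 55% of the way to its product bond order. At the transition state, Si6-H1 and Si1-H1 are about equally far along. The three forming and breaking bonds have made 56% of their change in bond order on average at the transition state, and this is a central transition state. Along the path the bonds change in one stage.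

Next, the electrons. Which pairing of frontier orbitals lies closer in energy? The gap from the HOMO of partner B to the LUMO of partner A at B3LYP-D3(BJ)/def2-SVP, 5.1 eV, is smaller than the gap from the HOMO of partner A to the LUMO of partner B at B3LYP-D3(BJ)/def2-SVP, 7.7 eV.

Now we can turn to energies. Energies are given in enthalpy at ωB97X-D/def2-SVP//B3LYP-D3(BJ)/def2-SVP in the gas phase and a barrier is counted from the complex of the two partners, unless something else is named. What does it cost to bend each partner into its shape at the saddle point? The electronic distortion energy of partner B at B3LYP-D3(BJ)/def2-SVP in the gas phase, 25.8 kcal/mol, is larger than that of partner A, 1.7 kcal/mol. What do the two bent partners gain from each other? In the calculation this comes to an electronic interaction energy of -27.1 kcal/mol between the two distorted partners at the transition state at B3LYP-D3(BJ)/def2-SVP in the gas phase.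

How high is the step, then? The calculation gives it a barrier of 8.9 kcal/mol at ωB97X-D/def2-SVP//B3LYP-D3(BJ)/def2-SVP in the gas phase, in enthalpy, above the complex of the two partners. And where does it end? The computed step closes with a reaction energy of -38.4 kcal/mol at ωB97X-D/def2-SVP//B3LYP-D3(BJ)/def2-SVP in the gas phase, in enthalpy, between the minima at the two ends of the path.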